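The forecaster had the two drawn structures, the list of bonds that change, and the method to be used. It had no computed energy, no geometry and no bond order. The starting material is `C=C(Cl)CCC(=C)Cl`, and with labels on the reacting atoms it is `Cl[C:4](=[CH2:1])[CH2:5][CH2:3][C:6](Cl)=[CH2:8]`. A chain of six carbons runs from C1 through C4, C5, C3 and C6 to C8. C4 and C6 each carry a chlorine and a terminal methylene group. The product `Cl[C:4]([CH2:1][CH2:8][C:6](Cl)=[CH2:3])=[CH2:5]` is the same compound with the labels moved round. To get there, C1-C8 forms between the two methylene ends and C5-C3 breaks in the middle of the chain. In the drawings C4-C5 rises to a double bond and C3-C6 rises to a double bond. In the same drawings C1-C4 drops to a single bond and C6-C8 drops to a single bond. The reacting atoms make a ring of six in a chair shape.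

The forecaster reasoned that a reaction with identical start and finish should have a symmetric path. It expected the transition state to lie midway along that path, with the new bond and the breaking bond equal in length. The forecaster argued that the chlorines sit on the middle carbons of the two three-carbon halves, where radical-like character would collect. It thought that chlorine could steady such a centre through its lone pairs and polarizability. The forecaster concluded that the barrier should come out under that of the parent diene without chlorine. It also expected the two partial bonds to be tighter than in that parent.

Now to the optimised saddle point, starting with its geometry. The bond being made appears as C1-C8 measuring 1.82 Å at the transition state, on its way to C1-C8 measuring 1.54 Å at the product end of the path. The blind forecast of 1.90 Å for C1-C8 at the transition state came out 0.08 Å too long, which counts as a hit. The bond being given up starts as C5-C3 measuring 1.54 Å at the reactant end of the path, and the calculation has C5-C3 measuring 1.81 Å at the transition state. On this distance, the forecast of 1.90 Å for C5-C3 came out 0.09 Å too long, which counts as a hit.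

Distances are one way to look at the six-membered ring, and bond orders are another. For what comes next, the charges are IAO charges and the bond orders are of Wiberg's kind, in the IAO basis, at B3LYP-D3(BJ)/def2-SVP. The two partial bonds show up as C1-C8 with a bond order of 0.64 at the transition state and C5-C3 with a bond order of 0.65. The four bonds along the two halves come out as C4-C5 with a bond order of 1.31, C3-C6 with a bond order of 1.31 and C1-C4 with a bond order of 1.32, with C6-C8 with a bond order of 1.32. Counted as progress, C1-C8 stands at 66% of its change in bond order, while C5-C3 stands at 34% of its change in bond order. Over the pair, the two forming and breaking bonds have made 50% of their change in bond order on average. That brings up where the saddle point lies along the path: the blind forecast that the transition state would be central holds: the transition state is central.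

What remains is the cost of reaching it. A word on conventions: the level is ωB97M-V/def2-TZVP//B3LYP-D3(BJ)/def2-SVP in the gas phase and the energies are given in electronic energy, unless something else is named; a barrier is counted from the minimum at the reactant end of the path. The two ends of the path are linked by a reaction energy of 0.0 kcal/mol in electronic energy between the minima at the two ends of the path at ωB97M-V/def2-TZVP//B3LYP-D3(BJ)/def2-SVP in the gas phase. The climb to the chair comes out as a 35.1 kcal/mol barrier in electronic energy above the minimum at the reactant end of the path at ωB97M-V/def2-TZVP//B3LYP-D3(BJ)/def2-SVP in the gas phase. The blind forecast of 31.0 kcal/mol for the barrier in electronic energy above the minimum at the reactant end of the path at ωB97M-V/def2-TZVP//B3LYP-D3(BJ)/def2-SVP in the gas phase came out 4.1 kcal/mol too low.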